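The groups on and next to the reacting atoms can be read off the reaction as drawn: `[cH:8]1[cH:10][cH:5][n:9][n:6][cH:7]1.CO[C:11](C)=[CH2:1]>>CO[C@@:11]1(C)[C@H:7]2[CH:8]=[CH:10][C@H:5]([N:9]=[N:6]2)[CH2:1]1`. The step drawn here, read from left to right, is a Diels-Alder reaction of an azine with an alkene.

What does each reacting atom carry? The azine `[cH:8]1[cH:10][cH:5][n:9][n:6][cH:7]1` is a ring of six atoms with two neighbouring nitrogens, N9 and N6. C5 carries a hydrogen and stands next to N9; C7 carries a hydrogen and stands next to N6. In the alkene `[CH2:1]=[C:11](C)OC`, C1 is a methylene end, and C11 carries a methoxy group and a methyl group.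

Which bonds are new, and which are gone? Two bonds are new on the product side: C5-C1 forms and C7-C11 forms. No bond is gone outright: every bonded pair of the left side is still bonded on the right.

What becomes of the multiple bonds? C1-C11 drops to a single bond. In the ring of the azine, C5-N9, N6-C7, C10-C5 and C8-C7 each drops to a single bond, while N9-N6 rises to a double bond and C8-C10 rises to a double bond.

What is the product? In `CO[C@:11]1(C)[CH2:1][C@@H:5]2[CH:10]=[CH:8][C@H:7]1[N:6]=[N:9]2`, C5 and C7 are bridgeheads, linked by three bridges of two atoms each: C10 and C8, N9 and N6, C1 and C11.

Electronic energies in the gas phase are used throughout; a reaction energy is the difference between the separate, relaxed molecules of the two sides; the geometries come from B3LYP-D3(BJ)/def2-SVP and stay the same at both levels. This step's reaction energy is -1.6 kcal/mol at B3LYP-D3(BJ)/def2-SVP and -6.0 kcal/mol at ωB97M-V/def2-TZVP, a shift of -4.4 kcal/mol. Among the 586 steps counted for this class, the median shift is -3.8 kcal/mol, with eight of ten between -5.1 kcal/mol and -2.7 kcal/mol; among those counted, this step lies inside that span. With a further step of this class in hand, take 3.8 kcal/mol off the value at B3LYP-D3(BJ)/def2-SVP, and the result estimates that step's reaction energy at ωB97M-V/def2-TZVP, usually to within 1.3 kcal/mol, that span's farthest reach from its median; the margin is on the shift between the two levels alone, not on how accurate either level is. For this step the rule yields -1.6 kcal/mol less 3.8 kcal/mol, that is -5.4 kcal/mol; at ωB97M-V/def2-TZVP the calculation gives -6.0 kcal/mol; the difference, 0.6 kcal/mol, is inside the margin.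

How often such an estimate holds was counted on some computed cases of the class; for further cases it may hold less often.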